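`CC(C)(C)[N+:7](=[CH2:9])[O-:2].C[C:4]#[CH:1]>>CC(C)(C)[N:7]1[CH2:9][C:4](C)=[CH:1][O:2]1`

`CC(C)(C)[N+:7](=[CH2:9])[O-:2].FC(F)(F)[C:4]#[CH:1]>>CC(C)(C)[N:7]1[CH2:9][C:4](C(F)(F)F)=[CH:1][O:2]1`

The two reactions shown share their class: either one, taken from left to right as drawn, is a 1,3-dipolar cycloaddition of a nitrone to an alkyne.

The two reactions differ in one group: a methyl group in the methyl member, a trifluoromethyl group in the trifluoromethyl member. Each left-hand side holds two separate molecules. One is the nitrone `[CH2:9]=[N+:7]([O-:2])C(C)(C)C`, common to both members: N7 has a double bond to the methylene carbon C9 and a single bond to O2, with a positive formal charge on N7 and a negative one on O2. The other is the alkyne, `[CH:1]#[C:4]C` in the methyl member and `[CH:1]#[C:4]C(F)(F)F` in the trifluoromethyl member, with a triple bond between C4 and C1. Each right-hand side holds one neutral molecule, `C[C:4]1=[CH:1][O:2][N:7](C(C)(C)C)[CH2:9]1` in the methyl member and `CC(C)(C)[N:7]1[CH2:9][C:4](C(F)(F)F)=[CH:1][O:2]1` in the trifluoromethyl member, built on a ring of five atoms: N7, C9, C4, C1 and O2. That ring has two new bonds, C9-C4 and O2-C1. C9-N7 drops to a single bond, and C4-C1 drops to a double bond. On both sides the changed group sits directly on C4, one of the atoms whose bonds change, and next to C1 and, on the right-hand side, C9.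

A difference of 1.0 kcal/mol or less is too close to call; above that, the lower reaction energy is the more negative or less positive one; only the kind of energy changes; level and medium stay B3LYP-D3(BJ)/def2-SVP and the gas phase; right-hand side less left-hand side, taken between the separate, relaxed molecules of the two sides: that is either member's reaction energy; the four numbers rest on the structures optimised at B3LYP-D3(BJ)/def2-SVP, on which the harmonic frequencies are computed at the same level; the conditions behind a free energy are an ideal gas at 1 atm for each molecule, and 298.15 K; both reactions join two molecules into one; the entropy lost with the free motion of two molecules enters only the free energy, with a plus sign.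

In electronic energy, -47.1 kcal/mol is computed as the reaction energy of the methyl member, -58.0 kcal/mol as that of the trifluoromethyl member; the difference comes to 10.9 kcal/mol, and the lower value belongs to the trifluoromethyl member.

For the reaction energy in free energy the calculation returns -31.6 kcal/mol for the methyl member and -41.9 kcal/mol for the trifluoromethyl member: a difference of 10.3 kcal/mol, and the trifluoromethyl member lies lower.

The difference, the trifluoromethyl member's reaction energy less the methyl member's, is what a formal exchange would cost or give: the trifluoromethyl member's reaction forwards together with the methyl member's backwards.

The methyl member's reaction energy shifts by +15.5 kcal/mol between electronic energy and free energy; the trifluoromethyl member's shifts by +16.1 kcal/mol; that takes the difference from -10.9 kcal/mol to -10.3 kcal/mol: a change of 0.6 kcal/mol.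

In this class, where 299 pairs of 305 reactions are counted, the median shift of a reaction energy is 16.8 kcal/mol in size, the median change of a difference 0.5 kcal/mol; eight in ten differences change by 1.1 kcal/mol or less; for the 191 pairs that can be ranked in electronic energy, the ranking in free energy is the same in 175, reversed in none and too close to call in 16; this pair was itself counted.

In the case of one more pair from this class, take the difference as it stands in electronic energy and use that value in free energy: eight pairs out of ten stay within 1.1 kcal/mol; of the 191 ranked pairs the ranking survives in 175; single reaction energies are shifted at least twice as much, 16.8 kcal/mol against 0.5 kcal/mol in the median; the accuracy of the harmonic treatment is not what these counts test.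

The rule, applied to this pair, misses by 0.6 kcal/mol, within the 1.1 kcal/mol allowed; and the trifluoromethyl member keeps the lower reaction energy from electronic energy to free energy.

How often such an estimate holds was counted on some computed cases of the class; for further cases it may hold less often.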